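`C[N+:7](=[CH2:6])[N-:1]C(=O)C(F)(F)F.COC(=O)[CH:2]=[CH2:4]>>COC(=O)[C@H:2]1[N:1](C(=O)C(F)(F)F)[N:7](C)[CH2:6][CH2:4]1`

`C[N+:7](=[CH2:6])[N-:1]C(=O)C(F)(F)F.C=CC[CH:2]=[CH2:4]>>C=CC[C@H:2]1[N:1](C(=O)C(F)(F)F)[N:7](C)[CH2:6][CH2:4]1`

The pair shown is made of two reactions of a single class: each time, from left to right as drawn, a 1,3-dipolar cycloaddition of an azomethine imine to an alkene.

Note to self: one swap separates the two structures. The methoxycarbonyl member has a methoxycarbonyl group on C2 of the alkene, and the allyl member has an allyl group there. The other molecule on the left-hand side is the azomethine imine, the same in both members. In it, C6 is a methylene end double-bonded to N7. N7 bears a methyl group and a formal plus charge and is bonded to N1, which bears a trifluoroacetyl group and a formal minus charge. In the alkene, C2 is double-bonded to the terminal methylene carbon C4. The right-hand side of each member is a single molecule, built around a five-membered ring of C2, N1, N7, C6 and C4. For both members, the changes are these: C6-C4 forms, N1-C2 forms, C6-N7 drops to a single bond, and C4-C2 drops to a single bond. The formal charges on N7 and N1 are gone. The changed group is attached through its carbonyl carbon in the methoxycarbonyl member and through its methylene carbon in the allyl member. On both sides it sits directly on C2, an atom whose bonds change: on the left, C2 belongs to the double bond to C4; on the right, it is the ring carbon bonded to N1.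

The level B3LYP-D3(BJ)/def2-SVP and electronic energy are common to the four reaction energies; reactants and products keep their gas-phase structures, and the solvent model is applied to these in a single-point calculation; one definition serves both members: right-hand side less left-hand side, taken between the separate, relaxed molecules of the two sides; which member has the lower, that is the more negative, reaction energy is said only for differences above 1.0 kcal/mol.

The methoxycarbonyl member's reaction energy in the gas phase amounts to -44.9 kcal/mol, the allyl member's to -48.4 kcal/mol: a difference of 3.5 kcal/mol, and the allyl member lies lower.

In a conductor-like polarizable continuum model of acetonitrile, -40.0 kcal/mol is computed as the reaction energy of the methoxycarbonyl member, -43.9 kcal/mol as that of the allyl member; the two differ by 3.9 kcal/mol, with the allyl member the lower.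

Subtracting the methoxycarbonyl member's reaction energy from the allyl member's gives the energy of a formal exchange: the allyl member's reaction forwards, the methoxycarbonyl member's backwards.

Between the gas phase and the conductor-like model of acetonitrile the shifts in reaction energy are +4.9 kcal/mol for the methoxycarbonyl member, +4.5 kcal/mol for the allyl member; with its sign, the difference is -3.5 kcal/mol before and -3.9 kcal/mol after the change, 0.4 kcal/mol apart.

In this class, where 288 pairs of 303 reactions are counted, a pair's difference changes by a median of 0.8 kcal/mol, against 5.5 kcal/mol for a reaction energy alone, both as sizes; in eight pairs out of ten the change is 1.6 kcal/mol or less; ranking is possible in the gas phase for 200 pairs: in the conductor-like model of acetonitrile the ranking comes out the same in 165, opposite in 3, too close to call in 32; this pair is one of the pairs counted for the class.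

On a further pair from this class, the difference in the gas phase serves as the estimate in the conductor-like model of acetonitrile, to within 1.6 kcal/mol eight times out of ten; the lower member stays the lower in 165 of 200 pairs that can be ranked; single reaction energies are shifted at least twice as much, 5.5 kcal/mol against 0.8 kcal/mol in the median; the accuracy of the continuum model is not what these counts test.

Held against that rule, this pair's difference changes by 0.4 kcal/mol, within the rule's 1.6 kcal/mol; the ranking is the same both times: the allyl member lies lower in the gas phase and in the conductor-like model of acetonitrile.

How often such an estimate holds was counted on some computed cases of the class; for further cases it may hold less often.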